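`C[C:5]1(C)[C:2](C#N)=[CH:4][CH2:6][S:8]1(=O)=O`

The bonds C5-S8 and C6-S8 have to break in `C[C:5]1(C)[C:2](C#N)=[CH:4][CH2:6][S:8]1(=O)=O>>C[C:5](C)=[C:2](C#N)[CH:4]=[CH2:6].O=[S:8]=O`. The reactant is a five-membered ring with one sulfur atom, and that sulfur carries two oxygen atoms. C5 bears two methyl groups, and C2 bears the cyano group. As the ring opens, S8 departs with both its oxygen atoms. C2-C4 drops to a single bond, while C5-C2 and C4-C6 each rise to a double bond. As drawn, from left to right, this step is a cheletropic loss of sulfur dioxide from a 3-sulfolene to a diene. How high does the saddle point between these two ends lie? What number does that height take in each kind of energy? How far does it move from one level of theory to another, and where does the step end?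

What follows is electronic energy at ωB97M-V/def2-TZVP on geometries from B3LYP-D3(BJ)/def2-SVP in the gas phase, with each barrier counted from the reactant at its lowest located minimum, wherever nothing else is named. The calculation finds a 36.0 kcal/mol barrier at ωB97M-V/def2-TZVP//B3LYP-D3(BJ)/def2-SVP in the gas phase, in electronic energy, above the reactant at its lowest located minimum. Zero-point energy is the next term to enter, and the step then has a 33.8 kcal/mol barrier at ωB97M-V/def2-TZVP//B3LYP-D3(BJ)/def2-SVP in the gas phase, in electronic energy with zero-point energy, above the reactant at its lowest located minimum. Thermal terms lead to enthalpy, with a 34.3 kcal/mol barrier at ωB97M-V/def2-TZVP//B3LYP-D3(BJ)/def2-SVP in the gas phase, in enthalpy, above the reactant at its lowest located minimum. The harmonic free energy comes out as a 33.0 kcal/mol barrier at ωB97M-V/def2-TZVP//B3LYP-D3(BJ)/def2-SVP in the gas phase, in free energy (harmonic, 1 atm), above the reactant at its lowest located minimum. The other standard state gives a 33.0 kcal/mol barrier at ωB97M-V/def2-TZVP//B3LYP-D3(BJ)/def2-SVP in the gas phase, in free energy (harmonic, 1 M), above the reactant at its lowest located minimum. The treatment of low modes after Grimme gives each vibration an entropy between that of a harmonic oscillator and that of a free rotor, closer to the rotor the softer the vibration, while zero-point energy and enthalpy stay harmonic. With this treatment the step has a 33.1 kcal/mol barrier at ωB97M-V/def2-TZVP//B3LYP-D3(BJ)/def2-SVP in the gas phase, in free energy (low modes after Grimme, 1 atm), above the reactant at its lowest located minimum. At the other standard state it has a 33.1 kcal/mol barrier at ωB97M-V/def2-TZVP//B3LYP-D3(BJ)/def2-SVP in the gas phase, in free energy (low modes after Grimme, 1 M), above the reactant at its lowest located minimum.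

The geometries now stay fixed while the level of theory changes. Level after level on the same structures (the saddle point and the minima on both sides, from B3LYP-D3(BJ)/def2-SVP), the barrier in electronic energy above the reactant at its lowest located minimum in the gas phase reads 22.2 kcal/mol at B3LYP-D3(BJ)/def2-SVP, 32.7 kcal/mol at M06-2X/6-31G(d), 35.8 kcal/mol at ωB97X-D/def2-TZVP and 36.0 kcal/mol at ωB97M-V/def2-TZVP. Against the level that supplied the geometries, in electronic energy in the gas phase, the change from B3LYP-D3(BJ)/def2-SVP to M06-2X/6-31G(d)//B3LYP-D3(BJ)/def2-SVP raises the barrier, counted from the reactant at its lowest located minimum, by 10.5 kcal/mol. For the second comparison, in electronic energy in the gas phase, the change from B3LYP-D3(BJ)/def2-SVP to ωB97X-D/def2-TZVP//B3LYP-D3(BJ)/def2-SVP raises the barrier, counted from the reactant at its lowest located minimum, by 13.6 kcal/mol.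

Continuum surroundings enter last. The barrier, counted from the reactant at its lowest located minimum, rises by 1.1 kcal/mol on the way from the gas phase into a conductor-like polarizable continuum model of acetonitrile, at B3LYP-D3(BJ)/def2-SVP, in electronic energy. In a second medium, the barrier, counted from the reactant at its lowest located minimum, moves by 0.7 kcal/mol on the way from the gas phase into a conductor-like polarizable continuum model of toluene, at B3LYP-D3(BJ)/def2-SVP, in electronic energy: the two values count as about the same. Finally, the barrier, counted from the reactant at its lowest located minimum, moves by 0.4 kcal/mol on the way from the gas phase into the SMD (solvation model based on density) continuum model of toluene, at B3LYP-D3(BJ)/def2-SVP, in electronic energy: the two values count as about the same.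

Where does the step lead? The step has a reaction energy of -0.4 kcal/mol at B3LYP-D3(BJ)/def2-SVP in the gas phase, in electronic energy, between the minima at the two ends of the path. It also has a reaction energy of 10.8 kcal/mol at ωB97M-V/def2-TZVP//B3LYP-D3(BJ)/def2-SVP in the gas phase, in electronic energy, between the minima at the two ends of the path.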